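Student: Which bonds change in this step, and which groups sit at the reacting atoms?

Tutor: Start with the drawing, and look at the groups on and next to the reacting atoms: `C[S@@:7](=O)[O:5][CH2:8][C:2](Oc1ccccc1)=[CH2:6]>>C[S@:7](=O)([CH2:6][C:2](Oc1ccccc1)=[CH2:8])=[O:5]`.

As drawn, from left to right, this step is a [2,3] rearrangement of an allyl sulfinate to an allyl sulfone.

In the reactant, sulfur S7 carries a methyl group, a terminal oxygen and O5, the oxygen that links it to the methylene carbon C8. C8 is joined to C2, and C2 bears a phenoxy group through its oxygen and a double bond to the terminal methylene carbon C6. In the product, S7 has two carbon neighbours, the methyl carbon and the methylene carbon C6, and two terminal oxygens, one of them O5. C6 is bonded to C2, whose double bond now runs to the terminal methylene carbon C8. Between these two drawings, C6-S7 forms and C8-O5 breaks. C2-C8 rises to a double bond, C6-C2 drops to a single bond and O5-S7 rises to a double bond. At the saddle point the reacting atoms S7, O5, C8, C2 and C6 form a ring of five atoms.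

No structure was relaxed in a solvent model: each such model acts on the gas-phase geometries as they are; all barriers rest on electronic energies from B3LYP-D3(BJ)/def2-SVP; every barrier is taken from the reactant at its lowest located minimum. From a conductor-like polarizable continuum model of acetonitrile to the SMD (solvation model based on density) continuum model of acetonitrile this step's barrier goes from 35.0 kcal/mol to 35.7 kcal/mol; the shift with the change of model is +0.7 kcal/mol. With 96 steps of this class counted, a median shift of +0.5 kcal/mol is found, and a span of +0.3 kcal/mol to +0.9 kcal/mol for eight of ten; this step belongs to those counted and lies within that span. For a further step that belongs to this class, its barrier in the conductor-like model of acetonitrile plus 0.5 kcal/mol stands for the one in the SMD model of acetonitrile; the margin on that is 0.4 kcal/mol, the farthest that the span runs from its median; what the margin covers is the shift's spread among the counted steps, not a model's error; with 0.4 kcal/mol of margin on 0.5 kcal/mol, eight cases of ten share the sign of the shift, while its size runs from +0.3 kcal/mol to +0.9 kcal/mol. Taking this step as the case, 35.0 kcal/mol plus 0.5 kcal/mol is 35.5 kcal/mol, and the calculation in the SMD model of acetonitrile has 35.7 kcal/mol; the gap, 0.2 kcal/mol, lies inside the margin; the barrier in the conductor-like model of acetonitrile, left as it is, lies 0.7 kcal/mol from the value computed in the SMD model of acetonitrile.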